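In `CC1(C)[N:9]([CH3:4])[CH2:7]1>>CC1(C)[N+:9]([CH2-:4])=[CH:7]1.[H][H]`, the H4-H7 bond has to be made, and the C4-H4 and C7-H7 bonds have to be broken. What changes in this step is this: a hydrogen-hydrogen bond forms, two carbon-hydrogen bonds break and a carbon-nitrogen single bond becomes a double bond; the class of this step holds steps that start from one molecule, taken from two public data sets and computed anew, that share one pattern of such changes with it. Membership goes by the changing bonds and by which of them share an atom, not by what else the molecule bears; the largest member has 7 non-hydrogen atoms. The reactant `[CH3:4][N:9]1[CH2:7]C1(C)C` is a single neutral amine whose nitrogen, N9, stands in a three-membered ring. The ring atoms are N9, the methylene carbon C7 and an unlabelled quaternary carbon that bears two methyl groups. Beyond its two ring bonds, N9 bears one substituent, the methyl carbon C4. C4 holds three hydrogens, of which H4 is the one that leaves; C7 holds two, of which H7 is the one that leaves. C4 and C7 are both bonded to N9, so H4 and H7 start on different carbons, each carbon one bond from N9. N9 has three single bonds and no formal charge, and neither carbon carries a charge. The two hydrogens leave as one molecule, `[H][H]`. What is new in the other product, `[CH2-:4][N+:9]1=[CH:7]C1(C)C`, is a double bond within the ring joining N9 to C7, a formal positive charge on N9 and a formal negative charge on C4, which now bears two hydrogens, while C7 bears one. Both barriers are electronic energies in the gas phase, counted from the minimum at the reactant end of the path, on geometries from B3LYP-D3(BJ)/def2-SVP. -1.6 kcal/mol: by so much this step's barrier moves from B3LYP/def2-SVP, 82.7 kcal/mol, to B3LYP-D3(BJ)/def2-SVP, 81.1 kcal/mol. Among the 49 steps of its class computed alike the median move is -1.6 kcal/mol; between -2.1 kcal/mol and -1.2 kcal/mol lie eight of ten: this step lies inside that span. What carries over to a next step computed alike is the barrier at B3LYP/def2-SVP plus the class's median, with an allowance of 0.5 kcal/mol, as an estimate of the barrier at B3LYP-D3(BJ)/def2-SVP: in the class itself that held for eight of ten or more of the steps. Taken as it is, this step's barrier at B3LYP/def2-SVP misses the one at B3LYP-D3(BJ)/def2-SVP by 1.6 kcal/mol; the class's median added gives a sum of 81.1 kcal/mol, 0.0 kcal/mol away: within the allowance. This step belongs to the 49 steps counted.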